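Look at the ring of five atoms at the saddle point of this step, `[CH:8]#[N+:1][NH-:3].C[C:6]#[C:9]C1CCCC1>>C[c:6]1[nH:3][n:1][cH:8][c:9]1C1CCCC1`: N3, N1, C8, C9 and C6. Which atoms of the drawn molecules are they? In the first molecule, C8 carries one hydrogen and a triple bond to N1, N1 carries the positive formal charge, and N3 carries a hydrogen and the negative formal charge. The second molecule brings its triple bond, with the methyl group on C6 and the cyclopentyl group on C9. What must happen? Two bonds form, C8-C9 and N3-C6, and in the product you find C6, C9, C8, N1 and N3 joined in one ring. The step drawn here, read from left to right, is a 1,3-dipolar cycloaddition of a nitrile imine to an alkyne.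

Where was this saddle point found? The calculation optimised it and the minima on both sides at B3LYP-D3(BJ)/def2-SVP, and every other level you meet today is a single point on those geometries. So two questions stay open for you. How high is the barrier at each level? And how far does that number differ from one level to the next? What follows is electronic energy at B3LYP-D3(BJ)/def2-SVP in the gas phase, with each barrier counted from the separated molecules, wherever nothing else is named.

Take the shifts first, and go through the names in turn. From B3LYP-D3(BJ)/def2-SVP to B3LYP/6-31G(d)//B3LYP-D3(BJ)/def2-SVP the barrier, counted from the separated molecules, rises by 4.9 kcal/mol; both barriers are in electronic energy in the gas phase. Now the basis set changes: from B3LYP-D3(BJ)/def2-SVP to B3LYP-D3(BJ)/def2-TZVP//B3LYP-D3(BJ)/def2-SVP the barrier, counted from the separated molecules, rises by 2.1 kcal/mol; both barriers are in electronic energy in the gas phase. Then the name of the functional changes: from B3LYP-D3(BJ)/def2-SVP to PBE0-D3(BJ)/def2-SVP//B3LYP-D3(BJ)/def2-SVP the barrier, counted from the separated molecules, moves by 0.1 kcal/mol: the two values count as about the same; both barriers are in electronic energy in the gas phase. Give that functional the other basis set, and from B3LYP-D3(BJ)/def2-SVP to PBE0-D3(BJ)/def2-TZVP//B3LYP-D3(BJ)/def2-SVP the barrier, counted from the separated molecules, rises by 1.5 kcal/mol; both barriers are in electronic energy in the gas phase. Then one further functional remains: from B3LYP-D3(BJ)/def2-SVP to ωB97M-V/def2-TZVP//B3LYP-D3(BJ)/def2-SVP the barrier, counted from the separated molecules, rises by 3.0 kcal/mol; both barriers are in electronic energy in the gas phase.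

And the barriers themselves, level by level? On the geometries optimised at B3LYP-D3(BJ)/def2-SVP, the saddle point's and those of the minima on both sides, the barrier in electronic energy above the separated molecules in the gas phase comes to 8.1 kcal/mol at B3LYP-D3(BJ)/def2-SVP, 13.0 kcal/mol at B3LYP/6-31G(d), 10.2 kcal/mol at B3LYP-D3(BJ)/def2-TZVP, 8.0 kcal/mol at PBE0-D3(BJ)/def2-SVP, 9.6 kcal/mol at PBE0-D3(BJ)/def2-TZVP and 11.1 kcal/mol at ωB97M-V/def2-TZVP.

Now turn to the gap between the two sides of the step. How large is it at each level? You start from a -106.3 kcal/mol reaction energy at B3LYP-D3(BJ)/def2-SVP in the gas phase, in electronic energy, between the separate, relaxed molecules of the two sides. Beside it stands a -100.9 kcal/mol reaction energy at B3LYP/6-31G(d)//B3LYP-D3(BJ)/def2-SVP in the gas phase, in electronic energy, between the separate, relaxed molecules of the two sides. Next in the row comes a -98.2 kcal/mol reaction energy at B3LYP-D3(BJ)/def2-TZVP//B3LYP-D3(BJ)/def2-SVP in the gas phase, in electronic energy, between the separate, relaxed molecules of the two sides. After that you have a -117.1 kcal/mol reaction energy at PBE0-D3(BJ)/def2-SVP//B3LYP-D3(BJ)/def2-SVP in the gas phase, in electronic energy, between the separate, relaxed molecules of the two sides. Then the calculation gives a -110.4 kcal/mol reaction energy at PBE0-D3(BJ)/def2-TZVP//B3LYP-D3(BJ)/def2-SVP in the gas phase, in electronic energy, between the separate, relaxed molecules of the two sides. The row closes with a -107.8 kcal/mol reaction energy at ωB97M-V/def2-TZVP//B3LYP-D3(BJ)/def2-SVP in the gas phase, in electronic energy, between the separate, relaxed molecules of the two sides.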